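Question: how high is the barrier for the ring closure between `C/[CH:3]=[CH:4]/[CH:5]=[CH:9]/C#N` and `[O:8]=[CH:2]C(F)(F)F`, and what must be named along with that number?

Read the drawn structures. In the four-carbon chain C3, C4, C5, C9 a methyl group sits on C3 and a cyano group on C9. In the aldehyde the trifluoromethyl group sits on C2, which is doubly bonded to O8. Two bonds form, C3-C2 and C9-O8. C3-C4 drops to a single bond, C5-C9 drops to a single bond, C2-O8 drops to a single bond, and C4-C5 rises to a double bond. The product `C[C@H]1C=C[C@@H](C#N)O[C@H]1C(F)(F)F` holds a ring of six atoms, and the shape of the transition state is endo.

The forecaster reasoned that the trifluoromethyl group should make the aldehyde carbon strongly electrophilic. It reasoned that the cyano group would pull electron density out of the whole diene, so that the two partners should be mismatched. The barrier was therefore expected to lie above that of a simple diene with an activated carbonyl. For the reaction energy the forecaster argued that a strong carbonyl pi bond would be given up and that the cyano group would lose its conjugation. The energy release was thus expected to be smaller than in an all-carbon cycloaddition.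

Now the convention: energies are given in electronic energy at ωB97M-V/def2-TZVP//B3LYP-D3(BJ)/def2-SVP in the gas phase, unless something else is named, and a barrier is counted from the separated molecules. For this saddle point the calculation gives a 22.3 kcal/mol barrier in electronic energy above the separated molecules at ωB97M-V/def2-TZVP//B3LYP-D3(BJ)/def2-SVP in the gas phase. On the height of the climb, the blind forecast of 24.0 kcal/mol for the barrier in electronic energy above the separated molecules at ωB97M-V/def2-TZVP//B3LYP-D3(BJ)/def2-SVP in the gas phase lies 1.7 kcal/mol over the calculated value and counts as a hit. Across the whole step the computed structures yield a reaction energy of -25.8 kcal/mol in electronic energy between the separate, relaxed molecules of the two sides at ωB97M-V/def2-TZVP//B3LYP-D3(BJ)/def2-SVP in the gas phase. The blind forecast of -15.0 kcal/mol for the reaction energy in electronic energy between the separate, relaxed molecules of the two sides at ωB97M-V/def2-TZVP//B3LYP-D3(BJ)/def2-SVP in the gas phase lies 10.8 kcal/mol over the calculated value.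

Next, the starting point of the count. With the other zero the same saddle point has a 22.8 kcal/mol barrier in electronic energy above the complex of the two partners at ωB97M-V/def2-TZVP//B3LYP-D3(BJ)/def2-SVP in the gas phase. At the geometry's own level, counted from the complex of the two partners the barrier in electronic energy at B3LYP-D3(BJ)/def2-SVP in the gas phase is 3.0 kcal/mol higher than counted from the separated molecules. One caution: in a basis of this size each partner borrows the other's basis functions once the two are close, which lowers the complex and the transition state by a few kcal/mol against the separated molecules (basis-set superposition).

Finally, the level of theory: keeping the structures of the saddle point and of the minima on both sides as B3LYP-D3(BJ)/def2-SVP gave them, the barrier in electronic energy above the separated molecules in the gas phase is 16.5 kcal/mol at B3LYP-D3(BJ)/def2-SVP, 22.0 kcal/mol at B3LYP-D3(BJ)/def2-TZVP, 24.7 kcal/mol at ωB97X-D/def2-TZVP and 22.3 kcal/mol at ωB97M-V/def2-TZVP. Against the geometry's own level, going from B3LYP-D3(BJ)/def2-SVP to B3LYP-D3(BJ)/def2-TZVP//B3LYP-D3(BJ)/def2-SVP, in electronic energy in the gas phase, raises the barrier, counted from the separated molecules, by 5.5 kcal/mol. With the other functional, going from B3LYP-D3(BJ)/def2-SVP to ωB97X-D/def2-TZVP//B3LYP-D3(BJ)/def2-SVP, in electronic energy in the gas phase, raises the barrier, counted from the separated molecules, by 8.2 kcal/mol.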